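How close can anyone come to this barrier and this transition state from the structures alone?

Start with what the forecaster could see, and what it could not. It had no number from the calculation; it had the two structures, the list of bonds that change, the level, the medium and the question. Partner A is `CO[C:9](C)=[C:6]=O`, which bears C6 and C9, and partner B is `COCC[CH:4]=[O:1]`, which bears O1 and C4. In partner A, C9 carries a methyl group and a methoxy group, and C6 is the central carbon, double-bonded to C9 and to its own oxygen. In partner B, C4 is the aldehyde carbon, at the end of a chain with a remote ether, and O1 is its oxygen. Two bonds form, C9-C4 and C6-O1, while C9-C6 and C4-O1 each drop to a single bond. The product carries a four-membered ring.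

The forecaster reasoned that the lone pair on O1 would attack the electrophilic carbon C6 and that C9-C4 would close later. It expected the methyl and methoxy groups on C9 to delay that carbon-carbon bond further. The forecaster reasoned that no catalyst would be present to polarize the carbonyl of partner B. It also expected the entropy lost in bringing two molecules together to add to the free-energy barrier. From these points it guessed a figure for the barrier. It guessed a length for each of the two forming bonds and expected C6-O1 to be the shorter one. The forecaster concluded that one bond far along and the other beginning would make the transition state central overall.

Now the calculation. Unless something else is named, an energy here is a free energy (harmonic, 1 M) at ωB97M-V/def2-TZVP on geometries from B3LYP-D3(BJ)/def2-SVP in the gas phase, and a barrier is counted from the separated molecules. The frontier orbitals make a good start: partner A has the HOMO of partner A at -5.9 eV at B3LYP-D3(BJ)/def2-SVP and the LUMO of partner A at -1.3 eV at B3LYP-D3(BJ)/def2-SVP. Partner B has the HOMO of partner B at -7.0 eV at B3LYP-D3(BJ)/def2-SVP and the LUMO of partner B at -0.9 eV at B3LYP-D3(BJ)/def2-SVP. Across the two molecules, the gap from the HOMO of partner B to the LUMO of partner A at B3LYP-D3(BJ)/def2-SVP, 5.7 eV, is larger than the gap from the HOMO of partner A to the LUMO of partner B at B3LYP-D3(BJ)/def2-SVP, 5.0 eV.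

The saddle point between the two sides has a single imaginary frequency of 159i cm-1. The cost of shape comes next: it takes 28.1 kcal/mol of electronic energy to distort partner A into its transition-state shape at B3LYP-D3(BJ)/def2-SVP in the gas phase. For the other molecule it takes 9.7 kcal/mol of electronic energy to distort partner B into its transition-state shape at B3LYP-D3(BJ)/def2-SVP in the gas phase. Between the distorted molecules stands an electronic interaction energy of -23.5 kcal/mol between the two distorted partners at the transition state at B3LYP-D3(BJ)/def2-SVP in the gas phase. The step as a whole has a reaction energy of -27.9 kcal/mol in free energy (harmonic, 1 M) between the separate, relaxed molecules of the two sides at ωB97M-V/def2-TZVP//B3LYP-D3(BJ)/def2-SVP in the gas phase.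

On the climb itself, the calculation gives a barrier in electronic energy above the separated molecules at B3LYP-D3(BJ)/def2-SVP in the gas phase that comes to 14.4 kcal/mol. The figure to compare is a barrier in free energy (harmonic, 1 M) above the separated molecules at ωB97M-V/def2-TZVP//B3LYP-D3(BJ)/def2-SVP in the gas phase that comes to 33.4 kcal/mol. The blind forecast of 32.0 kcal/mol for the barrier in free energy (harmonic, 1 M) above the separated molecules at ωB97M-V/def2-TZVP//B3LYP-D3(BJ)/def2-SVP in the gas phase came out 1.4 kcal/mol too low, which counts as a hit.

Turn now to the geometry of the saddle point. The optimised structure has a C9-C4 distance of 2.54 Å at the transition state, and the forecast of 2.30 Å for C9-C4 came out 0.24 Å too short. Next comes a C6-O1 distance of 1.55 Å. The forecast of 1.85 Å for C6-O1 came out 0.30 Å too long. For scale, take a C9-C4 distance of 1.55 Å at the product end of the path and a C6-O1 distance of 1.36 Å.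

How far has each bond come? One convention is needed here: by bond order is meant the Wiberg bond order in the IAO basis, at B3LYP-D3(BJ)/def2-SVP. The bond order of C9-C4 at the transition state, 0.27, is smaller than that of C6-O1, 0.68. Within the partners the saddle point has C9-C6 with a bond order of 1.30 at the transition state and C4-O1 with a bond order of 1.33. C9-C4 has made 29% of its change in bond order, and C6-O1 has made 63% of its change in bond order. The two forming bonds have made 46% of their change in bond order on average. The blind forecast that the transition state would be central holds: this is a central transition state.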